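In `N[C:7](=[O:3])[CH:9](O)[CH3:1]>>N[C:7]1([CH3:1])[O:3][CH:9]1O` the bonds to be made are C1-C7 and C9-O3, and the bond to be broken is C9-C1. A carbon-carbon bond forms, a carbon-oxygen bond forms, a carbon-carbon bond breaks and a carbon-oxygen double bond becomes a single bond: this pattern the step shares with the other members of its class, steps that start from one molecule, all from two public data sets, all recomputed alike. The sorting looks at the changing bonds and at which of them share an atom, at nothing beyond in the molecule; the members hold up to 10 non-hydrogen atoms. The reactant is lactamide, a primary amide with a three-carbon chain. C7 is its carbonyl carbon, doubly bonded to O3 and bearing an amino group and C9. C9 is a secondary alcohol carbon with a hydroxyl group, one hydrogen and the methyl carbon C1 on it. Both ends of the step are neutral molecules, drawn with no formal charge on any atom. The methyl carbon C1 is the atom that changes partners, passing from C9 to C7. O3 takes C9 as a second neighbour, and C7-O3 drops to a single bond. At the saddle point the reacting atoms C1, C7, O3 and C9 form a ring of four atoms. The product is an oxirane, whose new three-membered ring holds C7, O3 and C9; C7 now bears the methyl group and the amino group, and C9 the hydroxyl group and one hydrogen. Geometries from B3LYP-D3(BJ)/def2-SVP; on them electronic energies in the gas phase, barriers from the minimum at the reactant end of the path. From B3LYP/def2-SVP to B3LYP-D3(BJ)/def2-SVP this step's barrier goes from 93.3 kcal/mol to 93.1 kcal/mol: by -0.2 kcal/mol. The 119 steps of its class computed alike show -0.1 kcal/mol in the median for that change, eight of ten between -1.0 kcal/mol and +0.4 kcal/mol: this step lies inside that span. The class's median move is small, -0.1 kcal/mol, so it is the allowance that counts; for a next step of this class computed alike, add the class's median to its barrier at B3LYP/def2-SVP and allow 0.9 kcal/mol either way for the barrier at B3LYP-D3(BJ)/def2-SVP: in the class itself that held for eight of ten or more of the steps. This step itself: 93.3 kcal/mol at B3LYP/def2-SVP against 93.1 kcal/mol at B3LYP-D3(BJ)/def2-SVP, 0.2 kcal/mol apart; with the median added 93.2 kcal/mol, 0.1 kcal/mol apart: within the allowance. The 119 steps counted include this step.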